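The groups on and next to the reacting atoms can be read off the reaction as drawn: `CC[CH:8]=[N+:3]=[N-:6].C/[CH:7]=[CH:9]/C=O>>CC[C@H:8]1[N:3]=[N:6][C@@H:7](C)[C@@H:9]1C=O`. As drawn, from left to right, this step is a 1,3-dipolar cycloaddition of a diazo compound to an alkene. The diazo compound `CC[CH:8]=[N+:3]=[N-:6]` has an ethyl group and one hydrogen on its carbon C8. That carbon is drawn doubly bonded to the central nitrogen N3, which has a formal positive charge, and N3 is in turn drawn doubly bonded to the terminal nitrogen N6, which has a formal negative charge. The alkene `C/[CH:7]=[CH:9]/C=O` is an unsaturated aldehyde, and its carbon-carbon double bond lies between C7 and C9. C7 carries a methyl group and one hydrogen; C9 carries one hydrogen and the aldehyde group, and the methyl and aldehyde groups are drawn trans across the double bond. The aldehyde carbon sits next to C9 and keeps its double bond to oxygen in the product. Two bonds form between the molecules. The new bond C8-C9 joins the diazo carbon to the alkene carbon bearing the aldehyde group, and the new bond N6-C7 joins the terminal nitrogen to the alkene carbon bearing the methyl group. C8-N3 drops to a single bond, and C9-C7 drops to a single bond. N3 and N6 are drawn doubly bonded on both sides of the arrow. The product `CC[C@H:8]1[N:3]=[N:6][C@@H:7](C)[C@@H:9]1C=O` is a neutral five-membered ring of C8, N3, N6, C7 and C9, in which C8 bears the ethyl group, C7 the methyl group and C9 the aldehyde group, each of these three carbons being a stereocentre as drawn. Counted from the separated molecules: electronic energies, gas phase, geometries from B3LYP-D3(BJ)/def2-SVP throughout. At M06-2X/def2-TZVP this step's barrier is 12.5 kcal/mol, at ωB97M-V/def2-TZVP 11.1 kcal/mol: a move by -1.4 kcal/mol. Eight of ten of the 633 steps of its class computed alike show a move between -2.0 kcal/mol and -0.9 kcal/mol, with a median of -1.5 kcal/mol: this step lies inside that span. For a next step of this class computed alike: add the class's median to the barrier at M06-2X/def2-TZVP and allow for 0.6 kcal/mol: so near the sum came to the barrier at ωB97M-V/def2-TZVP in eight of ten or more of these steps. On this step itself 12.5 kcal/mol with the median added gives 11.0 kcal/mol, 0.1 kcal/mol from the 11.1 kcal/mol at ωB97M-V/def2-TZVP: within that allowance.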